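`CO[Si](OC)(OC)/[C:7](=[CH:4]/[CH:6]=[CH2:2])[CH:1]=[CH2:9]>>CO[Si](OC)(OC)[C:7]1=[CH:1][CH2:9][CH2:2][CH:6]=[CH:4]1`

`CC(=O)c1ccc(/[C:7](=[CH:4]/[CH:6]=[CH2:2])[CH:1]=[CH2:9])cc1>>CC(=O)c1ccc([C:7]2=[CH:1][CH2:9][CH2:2][CH:6]=[CH:4]2)cc1`

Read from left to right, both reactions drawn here are of one class: each is a 6 pi electrocyclic ring closure.

One group separates the two structures: on C7 the trimethoxysilyl member carries a silicon atom bearing three methoxy groups, and the 4-acetylphenyl member carries a benzene ring with an acetyl group para to the point of attachment. The rest of the two drawings is the same. Each reactant is an open-chain conjugated triene, with its six chain carbons in the sequence C2, C6, C4, C7, C1, C9 and with C2 and C9 as its two methylene ends. In both reactions one new bond forms, C2-C9, and it closes the chain into a ring. No bond of the chain breaks. C2-C6 drops to a single bond, C4-C7 drops to a single bond, and C1-C9 drops to a single bond. C6-C4 rises to a double bond, and C7-C1 rises to a double bond. The changed group sits on an internal carbon of the triene: C7 is two bonds from C9 and three from C2, and it is not an end of the new bond. The bond from C7 to the group is drawn alike on both sides of each reaction. Each product is a cyclohexadiene, with a six-membered all-carbon ring holding two double bonds. In each product the group stands on C7, a ring carbon of the conjugated diene unit.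

No structure is optimised anew in the solvent model: the geometries are the gas-phase ones; a gap is called only where it is larger than 1.0 kcal/mol; the two barriers have the same kind of zero: the reactant at its lowest located minimum; the barriers are given in electronic energy, all of them at B3LYP-D3(BJ)/def2-SVP.

For the trimethoxysilyl member the barrier in the gas phase is 27.9 kcal/mol, for the 4-acetylphenyl member it is 26.6 kcal/mol; the 4-acetylphenyl member's is the lower by 1.3 kcal/mol.

In a conductor-like polarizable continuum model of toluene one finds a barrier of 27.7 kcal/mol for the trimethoxysilyl member and of 26.6 kcal/mol for the 4-acetylphenyl member: the 4-acetylphenyl member has the lower barrier, by 1.1 kcal/mol.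

The barriers move by -0.2 kcal/mol for the trimethoxysilyl member and by 0.0 kcal/mol for the 4-acetylphenyl member between the gas phase and the conductor-like model of toluene; taken as the 4-acetylphenyl member's barrier less the trimethoxysilyl member's, the gap is -1.3 kcal/mol in the gas phase and -1.1 kcal/mol in the conductor-like model of toluene, a move of 0.2 kcal/mol.

Over 146 counted pairs, made of 97 reactions of this class, by size, the median move is 0.1 kcal/mol for a barrier and 0.1 kcal/mol for a gap, and eight gaps of ten move by 0.2 kcal/mol or less; of the 92 pairs whose gap is called in the gas phase, the order in the conductor-like model of toluene is the same in 87, the reverse in none and too close to call in 5; this pair is one of those counted.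

For a further pair of this class, take the gap in the gas phase as the estimate of the gap in the conductor-like model of toluene, usually to within 0.2 kcal/mol; a single barrier moves no further here than a gap: 0.1 kcal/mol in the median against 0.1 kcal/mol; these numbers are on the change of medium alone, not on how true the continuum model is.

For this pair the gap's move is 0.2 kcal/mol: within the 0.2 kcal/mol that covers eight cases of ten; the pair's order holds: the 4-acetylphenyl member has the lower barrier in the gas phase and in the conductor-like model of toluene.

How often such an estimate holds was counted on some computed cases of the class; for further cases it may hold less often.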